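`[CH3:3][OH:6].c1cc(C[CH:1]=[O:4])ccn1>>[CH2:3]=[O:6].c1cc(C[CH2:1][OH:4])ccn1`

`[CH3:3][OH:6].FC[CH:1]=[O:4]>>[CH2:3]=[O:6].FC[CH2:1][OH:4]`

One class holds both reactions shown: taken from left to right as drawn, either one is an uncatalysed transfer of two hydrogens from an alcohol to a carbonyl group.

One group separates the two reactions: the 4-pyridyl member has a six-membered nitrogen ring, bonded through the ring carbon across from its nitrogen, at the position where the fluoro member has a fluorine atom. On the left-hand side of each reaction stand methanol and an aldehyde; on the right-hand side stand formaldehyde and a primary alcohol. H3 starts on carbon C3 of methanol and ends on the carbonyl carbon C1 of the aldehyde. H6 starts on oxygen O6 of methanol and ends on the carbonyl oxygen O4. The right-hand side thus has two bonds that the left-hand side lacks, H3-C1 and H6-O4, and two bonds are gone, H3-C3 and O6-H6. C3-O6 rises to a double bond in formaldehyde, and C1-O4 drops to a single bond in the alcohol. The changed group is attached to no atom whose bonds change. On both sides of each reaction it stands on the methylene carbon next to C1, with that one carbon between the group and C1.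

Right-hand side less left-hand side, taken between the separate, relaxed molecules of the two sides: that is either member's reaction energy; in the solvent model no structure is relaxed again: reactants and products stand as optimised in the gas phase; two reaction energies within 1.0 kcal/mol of each other are too close to call; otherwise the more negative one is named as the lower; the level B3LYP-D3(BJ)/def2-SVP and electronic energy are common to the four reaction energies. The 4-pyridyl member has a reaction energy of 2.2 kcal/mol in the gas phase, the fluoro member one of 0.1 kcal/mol: the fluoro member is lower in reaction energy by 2.1 kcal/mol. The reaction energies in a conductor-like polarizable continuum model of toluene are 2.8 kcal/mol (the 4-pyridyl member) and 0.4 kcal/mol (the fluoro member); the difference comes to 2.4 kcal/mol, and the lower value belongs to the fluoro member. Run the fluoro member's reaction forwards and the 4-pyridyl member's backwards, on paper: the energy of that exchange is the fluoro member's reaction energy less the 4-pyridyl member's. On going from the gas phase to the conductor-like model of toluene the reaction energy of the 4-pyridyl member shifts by +0.6 kcal/mol, the one of the fluoro member by +0.3 kcal/mol: the difference goes from -2.1 kcal/mol to -2.4 kcal/mol, a change of 0.3 kcal/mol. From 215 reactions of this class 242 pairs were formed and counted: 0.3 kcal/mol is the median size of a difference's change, 0.5 kcal/mol that of a reaction energy's shift; in eight pairs out of ten the change is 0.6 kcal/mol or less; for the 153 pairs that can be ranked in the gas phase, the ranking in the conductor-like model of toluene is the same in 146, reversed in none and too close to call in 7; this pair was itself counted. In the case of one more pair from this class, take the difference in the conductor-like model of toluene to be its value in the gas phase: within 0.6 kcal/mol of that value eight times out of ten; the ranking is kept in 146 of 153 ranked pairs; the 0.3 kcal/mol of a difference compares with 0.5 kcal/mol for a reaction energy on its own: larger, though not double; the 0.6 kcal/mol reflects how the differences scatter, not how accurate the continuum model is. This pair's own difference changes by 0.3 kcal/mol between the two settings, within the rule's 0.6 kcal/mol; in the gas phase as in the conductor-like model of toluene, the lower reaction energy belongs to the fluoro member.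

How often such an estimate holds was counted on some computed cases of the class; for further cases it may hold less often.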